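Let us put the four structures side by side on the board and read them before we ask for any energy. The parent is `Nc1cocn1`, a five-membered ring holding one oxygen and one nitrogen, with an amino group outside the ring. With the labels written in it looks like `N[c:3]1[n:2][cH:7]o[cH:4]1`. The amino group sits on C3. C3 is bonded to N2 on one side and to C4 on the other. N2 is bonded to C7, and the ring oxygen joins C7 to C4. C7 therefore has the ring nitrogen and the ring oxygen as its two neighbours in the ring, and C4 has the ring oxygen and C3.

What happens is common to all four, and we can draw it once: `N[c:3]1[n:2][cH:7]o[cH:4]1>>N[C:3]1=[N:2][CH:7]2O[CH:4]21`. C7-C4 forms, across the ring. The ring oxygen is already bonded to both of these carbons, so the new bond closes a three-membered ring of oxygen and two carbons. On the other side the same bond closes a four-membered ring made of C3, N2, C7 and C4. In the product as drawn, `N[C:3]1=[N:2][CH:7]2O[CH:4]12`, C3-N2 is a double bond inside that four-membered ring, the amino group still sits on C3, and C7 has four single bonds.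

Now what differs. Only the group on C7 varies, which is one of the two carbons that become joined. The hydrogen member carries nothing there but a hydrogen. The hydroxymethyl member, `N[c:3]1[cH:4]o[c:7](CO)[n:2]1`, has a saturated carbon attached to C7, with a hydroxy group one atom further out. The hydroxy member, `N[c:3]1[cH:4]o[c:7](O)[n:2]1`, puts an oxygen directly on C7, and in its product `N[C:3]1=[N:2][C:7]2(O)O[CH:4]12` C7 bears two oxygens. The carboxy member, `N[c:3]1[cH:4]o[c:7](C(=O)O)[n:2]1`, attaches a carbonyl carbon to C7. As drawn we can group them by the atom bonded to C7: hydrogen in one member, carbon in two members, oxygen in one member. C4 keeps its hydrogen throughout, and the amino group on C3 never changes.

Before we look at numbers, a forecast made from the structures alone. The forecaster reasoned that the barrier should depend on how the group on C7 tolerates the change from a flat ring carbon to a pyramidal bridgehead. It also thought that the support the group gives to the flat reactant would count. The hydrogen member was expected to serve as the baseline. The forecaster argued that the hydroxy group would donate a lone pair to C7 along the path, and that the two oxygens on C7 in the product would support each other. That member was expected to close most easily. The forecaster pictured the hydroxymethyl group as an alkyl group whose mild support would put it just below the hydrogen member. For the carboxy group, the forecaster reasoned that conjugation with the ring and with the amino group across it would stabilise the flat reactant, and that this would be cut off once C7 pyramidalises, though it was mistaken about the amino group, whose lone pair feeds C4 and has no direct resonance path to the carboxy group. The carboxy member was therefore expected to have the highest barrier.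

Now we need energies, and a convention for them: the level is ωB97M-V/def2-TZVP//B3LYP-D3(BJ)/def2-SVP in the gas phase and the energies are given in electronic energy, unless something else is named; a barrier is counted from the minimum at the reactant end of the path. On the ranking of the four closures, the blind forecast that the barriers would rise in the order the hydroxy member, the hydroxymethyl member, the hydrogen member and the carboxy member holds as far as the calculation tells them apart: in rising order of the barrier in electronic energy above the minimum at the reactant end of the path at ωB97M-V/def2-TZVP//B3LYP-D3(BJ)/def2-SVP in the gas phase: the hydroxy member, 73.2 kcal/mol; the hydroxymethyl member, 79.3 kcal/mol; the hydrogen member, 85.2 kcal/mol, and the carboxy member, 85.5 kcal/mol, about the same. Across the four members the calculation leaves a range of 12.3 kcal/mol between the lowest and the highest value of the barrier in electronic energy above the minimum at the reactant end of the path at ωB97M-V/def2-TZVP//B3LYP-D3(BJ)/def2-SVP in the gas phase in the series.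

Does the reaction energy go along with the barrier here? We write the four computed values on the board, in rising order of the reaction energy in electronic energy between the minima at the two ends of the path at ωB97M-V/def2-TZVP//B3LYP-D3(BJ)/def2-SVP in the gas phase: the hydroxymethyl member, 53.4 kcal/mol; the carboxy member, 56.2 kcal/mol, and the hydrogen member, 57.1 kcal/mol, about the same; the hydroxy member, 59.3 kcal/mol.

Among the four members, in three of the five pairs that differ in both, the lower barrier in electronic energy above the minimum at the reactant end of the path at ωB97M-V/def2-TZVP//B3LYP-D3(BJ)/def2-SVP in the gas phase goes with the higher reaction energy between the minima at the two ends of the path, in the other two with the lower: the two do not go one way together.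

Next we ask how far the new bond has come at the saddle point. One word on the measure we use: bond orders are Wiberg bond orders in the IAO basis, at B3LYP-D3(BJ)/def2-SVP. For the parent, C7-C4 has made 33% of its change in bond order at the transition state of the hydrogen member, and the transition state of the hydrogen member is early. With a saturated carbon on C7, C7-C4 has made 30% of its change in bond order at the transition state of the hydroxymethyl member, and the transition state of the hydroxymethyl member is early. With the carbonyl carbon on C7, C7-C4 has made 26% of its change in bond order at the transition state of the carboxy member, and the transition state of the carboxy member is early. That leaves the member with oxygen on C7, where C7-C4 has made 45% of its change in bond order at the transition state of the hydroxy member, and the transition state of the hydroxy member is central.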